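Question: how does the barrier of the ring expansion of `O=[C:3]=[N:1][CH:5]1[NH:4]CC1=O` to `O=C1C=NC(=O)NC1` depend on the level at which the energy is evaluated?

Answer. Two bonds carry the step. N4-C3 forms, and N4-C5 breaks. In the reactant, drawn with labels as `O=C1C[NH:4][CH:5]1[N:1]=[C:3]=O`, the amine nitrogen N4 and the carbon C5 are neighbours in a ring of four atoms, and C5 bears the isocyanate group through N1. The isocyanate carbon C3 is joined to N1 by a double bond. In the product `O=C1C[NH:4][C:3](=O)[N:1]=[CH:5]1`, N4 has left C5 and is attached to C3, so C3 and N1 have been taken into the ring, which now counts six atoms. Along with this, C3-N1 drops to a single bond, and C5-N1 rises to a double bond. The atoms N4, C3, N1 and C5 are the reacting atoms, and at the saddle point they form a ring of four atoms.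

The saddle point and the minima on both sides of it were optimised at B3LYP-D3(BJ)/def2-SVP in the gas phase. Each further level is a single point on those structures.

Three things are open. How high is the barrier at the level of the geometries? What does each of the further levels make of it? By how much does each differ from the geometry's own level?

A convention comes in ahead of the energies: what follows is electronic energy at B3LYP-D3(BJ)/def2-SVP in the gas phase wherever nothing else is named, with each barrier counted from the minimum at the reactant end of the path.

For the migration of N4 from C5 to C3, keeping the structures of the saddle point and of the minima on both sides as B3LYP-D3(BJ)/def2-SVP gave them, the barrier in electronic energy above the minimum at the reactant end of the path in the gas phase is 39.9 kcal/mol at B3LYP-D3(BJ)/def2-SVP, 41.0 kcal/mol at B3LYP/def2-SVP, 40.6 kcal/mol at M06-2X/def2-TZVP and 38.5 kcal/mol at ωB97M-V/def2-TZVP.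

The reaction energy is taken in the same order of levels. The geometry's own level yields a -17.8 kcal/mol reaction energy in electronic energy between the minima at the two ends of the path at B3LYP-D3(BJ)/def2-SVP in the gas phase. Leaving the dispersion term out gives a -16.7 kcal/mol reaction energy in electronic energy between the minima at the two ends of the path at B3LYP/def2-SVP//B3LYP-D3(BJ)/def2-SVP in the gas phase. Next comes a -16.1 kcal/mol reaction energy in electronic energy between the minima at the two ends of the path at M06-2X/def2-TZVP//B3LYP-D3(BJ)/def2-SVP in the gas phase. The remaining level returns a -16.1 kcal/mol reaction energy in electronic energy between the minima at the two ends of the path at ωB97M-V/def2-TZVP//B3LYP-D3(BJ)/def2-SVP in the gas phase.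

Now the shifts of the barrier against the geometry's own level. As for the dispersion term, at B3LYP-D3(BJ)/def2-SVP, in electronic energy, the D3(BJ) dispersion term lowers the barrier, counted from the minimum at the reactant end of the path, by 1.2 kcal/mol. In electronic energy in the gas phase, the change from B3LYP-D3(BJ)/def2-SVP to M06-2X/def2-TZVP//B3LYP-D3(BJ)/def2-SVP moves the barrier, counted from the minimum at the reactant end of the path, by 0.8 kcal/mol, which counts as about the same. In electronic energy in the gas phase, the change from B3LYP-D3(BJ)/def2-SVP to ωB97M-V/def2-TZVP//B3LYP-D3(BJ)/def2-SVP lowers the barrier, counted from the minimum at the reactant end of the path, by 1.4 kcal/mol.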